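In `CC[C:1]#[N+:9][CH2-:5].CC[C:3](C=O)=[CH2:6]>>CC[C:1]1=[N:9][CH2:5][CH2:6][C@:3]1(C=O)CC`, C1 carries an ethyl group and is bonded to N9, which in turn is bonded to the methylene carbon C5, while C3 carries an ethyl group and a formyl group and is bonded to the methylene carbon C6. The step drawn here, read from left to right, is a 1,3-dipolar cycloaddition of a nitrile ylide to an alkene. The nitrile ylide is drawn with a formal positive charge on N9 and a formal negative charge on C5. The alkene is an aldehyde: its formyl carbon stands on C3, the inner carbon of the double bond, and C6 is the terminal carbon. Two bonds form, C1-C3 and C5-C6, and each joins one end of the ylide's chain of three atoms to one alkene carbon. C3-C6 drops to a single bond. No connection between atoms is lost. The carbon-nitrogen bond at C1 is drawn triple in the ylide and double in the product. The product is a neutral cyclic imine with a five-membered ring. Its ring runs C1, N9, C5, C6, C3. In the product, C3 has four carbon neighbours and is drawn with a defined configuration. The two levels differ in how the energy is computed, not in the structures: the geometries are those of B3LYP-D3(BJ)/def2-SVP; electronic energies in the gas phase are used throughout; each reaction energy is taken between the separate, relaxed molecules of the two sides. This step's reaction energy is -67.4 kcal/mol at B3LYP-D3(BJ)/def2-SVP and -74.4 kcal/mol at ωB97M-V/def2-TZVP: the reaction energy shifts by -7.0 kcal/mol. In this class, with 440 steps counted, the same change of level shifts the reaction energy by -6.5 kcal/mol in the median, by -7.8 kcal/mol to -5.7 kcal/mol in eight of ten; this step, one of those counted, lies inside that span. For a further step in this class, the class's rule gives that step's reaction energy at ωB97M-V/def2-TZVP as the one at B3LYP-D3(BJ)/def2-SVP less 6.5 kcal/mol, allowing 1.3 kcal/mol, as far as that span reaches from the median; that margin is on the change of level alone. Applied to this step, the rule turns -67.4 kcal/mol into -73.9 kcal/mol (less 6.5 kcal/mol); the value computed at ωB97M-V/def2-TZVP is -74.4 kcal/mol, a gap of 0.5 kcal/mol, inside the margin; taken over unchanged, the value at B3LYP-D3(BJ)/def2-SVP would lie 7.0 kcal/mol from the one at ωB97M-V/def2-TZVP.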